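The bond to make in `CC(C)(C)[C:3](=[CH2:5])[CH-:7][N+:4]#[C:2]C>>CC(C)(C)[C:3]1=[CH:7][N:4]=[C:2](C)[CH2:5]1` is C2-C5; no bond has to be broken outright, and C3-C7, C2-N4 and C3-C5 are the drawn bonds whose order differs between the two sides. The step drawn here, read from left to right, is a 1,5-electrocyclisation of a C-vinyl nitrile ylide.

The reactant `[CH2:5]=[C:3]([CH-:7][N+:4]#[C:2]C)C(C)(C)C` is an open chain of five heavy atoms, C5, C3, C7, N4 and C2, carrying two substituents. It is neutral overall, with a formal positive charge on N4 and a formal negative charge on C7. C5 is a terminal methylene end, joined by a double bond to C3. C3 carries no hydrogen: it bears a tert-butyl group and is joined by a single bond to C7. C7 bears one hydrogen as well as the formal negative charge, and it is bonded to N4. N4 carries no hydrogen and is joined by a triple bond to C2, which bears a methyl group. The two ends of this chain are C2 and C5, and no atom is gained or lost between reactant and product. C2-C5 forms between those ends and closes the chain into a ring. C3-C5 drops to a single bond, C2-N4 drops to a double bond, and C3-C7 rises to a double bond. The product `C[C:2]1=[N:4][CH:7]=[C:3](C(C)(C)C)[CH2:5]1` is a five-membered ring of C2, C5, C3, C7 and N4 with no formal charges, in which C5 is now a ring methylene between C2, with its methyl group, and C3, with its tert-butyl group.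

Gas phase, electronic energies, barriers from the reactant at its lowest located minimum; the geometries come from B3LYP-D3(BJ)/def2-SVP. From B3LYP-D3(BJ)/def2-SVP to B3LYP-D3(BJ)/def2-TZVP this step's barrier goes from 12.6 kcal/mol to 12.0 kcal/mol: by -0.6 kcal/mol. Of its class 66 steps are computed alike: for them that move has a median of -0.7 kcal/mol, and eight of ten lie between -1.2 kcal/mol and -0.5 kcal/mol: this step lies inside that span. Add the class's median to a barrier at B3LYP-D3(BJ)/def2-SVP: in eight of ten or more of these steps the sum lay within 0.5 kcal/mol of the barrier at B3LYP-D3(BJ)/def2-TZVP; on a next step of the class allow for as much. For this step the sum is 11.9 kcal/mol and the barrier at B3LYP-D3(BJ)/def2-TZVP 12.0 kcal/mol: 0.1 kcal/mol apart, within the allowance; without the median added the miss is 0.6 kcal/mol; this step is itself among the 66 steps counted.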